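`[Pd:3]<-1([Br:4])(<-[CH2:1]=[CH:8]1C(=[O:6])OC)([c:5]1cccc(c1-c1nn(c(=S)s1)C(c1ccc([OH:2])cc1)=O)Cl)<-[P:7](c1ccccc1)(C)C`

The organic partner is methyl acrylate, held side-on by Pd3 through C1 and C8, and on the same metal sits an aryl ring bonded through C5: `[Pd:3]<-1([Br:4])(<-[CH2:1]=[CH:8]1C(=[O:6])OC)([c:5]1cccc(c1-c1nn(c(=S)s1)C(c1ccc([OH:2])cc1)=O)Cl)<-[P:7](c1ccccc1)(C)C>>[Pd:3]1<-2(<-[P:7](C)(C)c3ccccc3)(<-[cH]3[c:5]2(c(c(cc3)Cl)-c2nn(C(=O)c3ccc([OH:2])cc3)c(s2)=S)[CH2:1][C@H:8]1C(OC)=[O:6])[Br:4]`. That ring carries a chlorine and, on the carbon next to C5, a five-membered thiadiazole thione whose ring nitrogen holds a hydroxybenzoyl group. H2 is the phenol hydrogen of that group, and O6 is the carbonyl oxygen of the ester on C8. In the starting complex Pd3 holds dimethylphenylphosphine and bromide. The change drawn is an insertion of an alkene into a bond between palladium and an aryl carbon. In the drawing C5-C1 forms while Pd3-C1 breaks and Pd3-C5 loosens; C8-C1 drops from a double to a single bond, and Pd3-C8 goes from a dative to a single bond. Energies and structures rest on OrbMol v2, which is a neural network potential. At the start C5 stands across Pd3 from Br4, at the end C8 from P7, and no rearranged form was computed. The alkene starts near the plane of the other ligands, so no turn from an upright form is in the barrier.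

The forecaster had the structures, the type of step, the method and a remark on the start, but no number. The forecaster took the metal for neutral and square-planar, and reasoned that the phosphine, roughly across from the alkene, weakened the alkene's hold and let it slip towards the aryl group. Little reorganisation seemed needed beyond closing the angle between C5 and C1. The forecaster reasoned that the ester made the alkene electron-poor, and judged that sending the aryl group to the unsubstituted end, with the metal left on the ester-bearing carbon, was the favoured direction for an acrylate and one that lowered the barrier against a plain olefin. The heteroaryl group was expected to twist the aryl ring out of the plane and offer its pi face to the metal, with crowding taking back part of that gain. The chlorine and the distant aroyl and phenol groups seemed to carry little weight, apart from slightly reducing the nucleophilicity of the aryl group. The forecaster judged a neutral bromide complex less electrophilic than a cationic one, and expected a moderate barrier. The forecaster pictured a four-centre saddle point, with the metal keeping contact with the ipso carbon.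

Here is what the calculation found. At the start C5-C1 is 2.70 Å, at the saddle point 1.92 Å, at the end 1.52 Å. The forecast of 2.07 Å for C5-C1 in the transition structure proved 0.15 Å too long. Pd3-C5 is 2.02 Å at the start and 2.12 Å at the saddle. On Pd3-C5 at the saddle point the forecaster offered 2.10 Å, which is 0.02 Å too short. At the transition state Pd3-C1 comes to 2.34 Å; it is 2.40 Å at the start and 2.75 Å at the end. C8-C1 comes to 1.43 Å at the transition state, against 1.35 Å at the start and 1.52 Å at the end. At the saddle point Pd3-C8 is 2.11 Å, at the end 2.05 Å. Around the metal, the other contacts run like this. At the saddle point Pd3-P7 measures 2.33 Å; it is 2.27 Å at the start and 2.40 Å at the end. Pd3-Br4 moves from 2.53 Å at the start to 2.46 Å at the saddle and to 2.44 Å at the end. At the start the angle P7-Pd3-Br4 is 85°, at the saddle point 87°, at the end 87°. Out on the periphery, one contact links the phenol end with the ester. The distance H2···O6 is 2.1 Å at the start, 2.2 Å in the transition structure and 2.0 Å at the end. At the end the ring that moved is held side-on by Pd3, through C5 and a neighbouring carbon, drawn as two arrows.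

Now the energies. OrbMol v2 approximates ωB97M-V/def2-TZVPD, and a small network trained at this level on similar steps corrected the electronic energies. The electronic energies hold no zero-point energy. Numbers mean gas-phase electronic energy, measured from the starting form. The step needs a climb of 14.4 kcal/mol to the saddle point. A single initial conformer underlies the barrier. The guess for the barrier, 17.0 kcal/mol, proved 2.6 kcal/mol too high. The end lies at -0.3 kcal/mol against the start, which counts as level.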